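`CO[C:2]1=[C:3](OC)[C@@H:9](F)[C:4]1=O`

What does exchanging the fluoro group on C9 for a methoxycarbonyloxy group do to the ring opening of `CO[C:2]1=[C:3](OC)[C@@H:9](F)[C:4]1=O` to the ketene `COC(=C=O)/C(=C/F)OC`?

Each reactant is a four-membered ring. C2 and C3 each carry a methoxy group and are joined by the ring double bond, C4 is the ring carbonyl carbon, and C9 is the saturated ring carbon between C3 and C4. The fluoro member is `CO[C:2]1=[C:3](OC)[C@@H:9](F)[C:4]1=O` and the methoxycarbonyloxy member is `COC(=O)O[C@@H:9]1[C:4](=O)[C:2](OC)=[C:3]1OC`. The varied group stands directly on C9, an atom of the bond that breaks. In both members C4-C9 breaks, C4-C2 rises to a double bond, C3-C9 rises to a double bond, and C2-C3 drops to a single bond. C4 ends as the ketene carbon and C9 as the end of the new alkene.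

From these structures the forecaster reasoned that the oxygen on C9 would share its lone pairs with the breaking framework more effectively than fluorine. It thought that fluorine would pull strongly on the bonds around C9 and stiffen the breaking bond. The forecaster assumed that the carbonate carbonyl would drain some donor ability from the oxygen; that oxygen should still remain the stronger donor. The forecaster expected the methoxycarbonyloxy member to have the lower barrier, and it guessed a definite gap between the two barriers.

The energies come next. The level is ωB97M-V/def2-TZVP//B3LYP-D3(BJ)/def2-SVP in the gas phase and the energies are given in electronic energy, unless something else is named; a barrier is counted from the minimum at the reactant end of the path. The blind forecast that the methoxycarbonyloxy member would have the lower barrier holds: the barrier in electronic energy above the minimum at the reactant end of the path at ωB97M-V/def2-TZVP//B3LYP-D3(BJ)/def2-SVP in the gas phase for the methoxycarbonyloxy member, 29.9 kcal/mol, is lower than that for the fluoro member, 31.8 kcal/mol. On the width of the gap, the blind forecast of 2.0 kcal/mol for the gap by which the methoxycarbonyloxy member would lie below the other, both barriers taken in electronic energy above the minimum at the reactant end of the path at ωB97M-V/def2-TZVP//B3LYP-D3(BJ)/def2-SVP in the gas phase, came out 0.1 kcal/mol too large, which counts as a hit. Between the two members, the barrier in electronic energy above the minimum at the reactant end of the path at ωB97M-V/def2-TZVP//B3LYP-D3(BJ)/def2-SVP in the gas phase of the fluoro member lies 1.9 kcal/mol above that of the methoxycarbonyloxy member.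

Now each transition state. The bond to ask about is C4-C9, which ends at the carbon bearing the varied group. By bond order is meant the Wiberg bond order in the IAO basis, at B3LYP-D3(BJ)/def2-SVP. On this bond, the share of its change in bond order that C4-C9 has made at the transition state of the methoxycarbonyloxy member, 67%, and that at the transition state of the fluoro member, 69%, are about the same. Along the path, the transition state is late in both members. At the far end of the step, the reaction energy in electronic energy between the minima at the two ends of the path at ωB97M-V/def2-TZVP//B3LYP-D3(BJ)/def2-SVP in the gas phase for the methoxycarbonyloxy member, 18.3 kcal/mol, is lower than that for the fluoro member, 22.6 kcal/mol.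

The optimised geometries come with barriers of their own. The fluoro member has a 27.2 kcal/mol barrier in electronic energy above the minimum at the reactant end of the path at B3LYP-D3(BJ)/def2-SVP in the gas phase for the fluoro member. The methoxycarbonyloxy member has a 25.4 kcal/mol barrier in electronic energy above the minimum at the reactant end of the path at B3LYP-D3(BJ)/def2-SVP in the gas phase for the methoxycarbonyloxy member.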